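With its reacting atoms labelled, the step is `[BH3-:7][NH3+:6].COCC(C)(C)[CH:1]=[O:4]>>[BH2:7][NH2:6].COCC(C)(C)[CH2:1][OH:4]`. As drawn, from left to right, this step is a transfer of two hydrogens from an amine borane to a carbonyl group. In the amine borane, B7 carries three hydrogens, H7 among them, and a formal negative charge; N6, joined to B7, also carries three hydrogens, H6 among them, and a formal positive charge. In the aldehyde, C1 bears one hydrogen and a double bond to O4, and its remaining neighbour is a carbon with two methyl groups and a methoxymethyl group. The hydrogen taken from boron and the one taken from nitrogen end on different atoms of the carbonyl group. B7-H7 breaks and H7-C1 forms. H6-N6 breaks and H6-O4 forms. C1-O4 drops to a single bond. On the product side, the alcohol has two hydrogens on C1 and one on O4, and the boron-nitrogen molecule is drawn with two hydrogens on B7, two on N6 and no formal charges. Barriers are heights above the separated molecules; all barriers rest on electronic energies from B3LYP-D3(BJ)/def2-SVP; a solvent model enters by single points alone, on the geometries optimised in the gas phase. In a conductor-like polarizable continuum model of acetonitrile this step's barrier is 7.0 kcal/mol; in the SMD (solvation model based on density) continuum model of acetonitrile it is 8.3 kcal/mol, and the shift is +1.3 kcal/mol. Looking at all 292 counted steps of this class, a median shift of +1.4 kcal/mol is found, and a span of +1.1 kcal/mol to +1.6 kcal/mol for eight of ten; this step is one of the counted; it lies within that span. If a further step of this class is in question, the barrier in the conductor-like model of acetonitrile plus 1.4 kcal/mol serves as the estimate of the one in the SMD model of acetonitrile, in most cases within 0.3 kcal/mol, the farthest that the span runs from its median; the margin is as wide as the shift scatters in the class and says nothing of a model's accuracy. Carried out on this step, the rule gives 7.0 kcal/mol plus 1.4 kcal/mol, that is 8.4 kcal/mol, beside 8.3 kcal/mol computed in the SMD model of acetonitrile; the two lie 0.1 kcal/mol apart, inside the margin; without the 1.4 kcal/mol of the rule the gap is 1.3 kcal/mol.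

How often such an estimate holds was counted on some computed cases of the class; for further cases it may hold less often.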